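Seen from the drawing alone, the step comes to this: `C/[N:5]=[C:9](\C)[O:4][c:1]1ccc(F)cc1>>C[N:5]([C:9](C)=[O:4])[c:1]1ccc(F)cc1`. The forecaster thought first of an intramolecular shift of the aryl group from O4 to N5. The step drawn here, read from left to right, is a Chapman rearrangement.

The drawing fixes the bookkeeping. On the left, C1 of the para-fluorinated ring is bonded to O4, O4 is bonded to C9, and C9 carries a methyl group and a double bond to N5, which bears the other methyl group. On the right, C1 is bonded to N5, and C9 is double-bonded to O4. C1-N5 forms and C1-O4 breaks; O4-C9 rises to a double bond, and C9-N5 drops to a single bond.

The forecaster pictured the nitrogen lone pair attacking C1 while O4 departed. It reasoned that negative charge would be pushed into the ring and onto the departing oxygen. The forecaster thought the para fluorine would stabilise that charge only weakly. It argued that the cyclic arrangement of N5, C9, O4 and C1 would give poor overlap between the lone pair and the ring, and that the angles at C9 would add to the cost. The forecaster inferred a demanding step from these costs. For the geometry, the forecaster pictured C1 placed nearly symmetrically between O4 and N5. It reasoned that both partial bonds would be much longer than normal single bonds yet shorter than van der Waals contacts. The forecaster concluded that bond making and bond breaking would be close to balanced, and that the transition state would be central.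

Now the calculation. It locates the saddle point of this step, with a single imaginary frequency of 619i cm-1. Along the path the bonds change in one stage. Take the carbon-oxygen bond, which starts at a C1-O4 distance of 1.38 Å at the reactant end of the path. At the saddle point the optimised structure has a C1-O4 distance of 1.72 Å at the transition state. The forecast of 1.90 Å for C1-O4 is 0.18 Å longer than the calculated value. Turning to the carbon-nitrogen bond, the same structure has a C1-N5 distance of 1.84 Å. Here the forecast of 1.95 Å for C1-N5 is 0.11 Å longer than the calculated value and counts as a hit. The path ends with a C1-N5 distance of 1.43 Å at the product end of the path.

Next comes the imaginary mode itself. C1-N5 makes up 43% of the stretching of the two forming and breaking bonds in the imaginary mode, and C1-O4 makes up 57% of the stretching of the two forming and breaking bonds in the imaginary mode.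

How far have the bonds changed in character by this point? In what follows, bond orders are Wiberg bond orders in the IAO basis and charges are IAO charges, at B3LYP-D3(BJ)/def2-SVP. The two bonds at C1 appear as C1-N5 with a bond order of 0.51 at the transition state and C1-O4 with a bond order of 0.56. The pair at C9 shows O4-C9 with a bond order of 1.27 and C9-N5 with a bond order of 1.56. C1-N5 stands at 49% of its change in bond order, and C1-O4 stands at 43% of its change in bond order. The two forming and breaking bonds have made 46% of their change in bond order on average. On the shape of the saddle point, the blind forecast that the transition state would be central holds: the saddle point is central.

What remains is the energy of the step. Here barriers are counted from the reactant at its lowest located minimum; unless something else is named they are given in free energy (harmonic, 1 M), in the gas phase, at ωB97M-V/def2-TZVP//B3LYP-D3(BJ)/def2-SVP. Across the step the calculation has a reaction energy of -19.0 kcal/mol in free energy (harmonic, 1 M) between the separate, relaxed molecules of the two sides at ωB97M-V/def2-TZVP//B3LYP-D3(BJ)/def2-SVP in the gas phase. The climb comes out as a 42.1 kcal/mol barrier in free energy (harmonic, 1 M) above the reactant at its lowest located minimum at ωB97M-V/def2-TZVP//B3LYP-D3(BJ)/def2-SVP in the gas phase. The blind forecast of 37.0 kcal/mol for the barrier in free energy (harmonic, 1 M) above the reactant at its lowest located minimum at ωB97M-V/def2-TZVP//B3LYP-D3(BJ)/def2-SVP in the gas phase lies 5.1 kcal/mol under the calculated value.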